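Two molecules come to this reaction, `O=[N+]([O-])c1ccc([C:7]#[N+:2][CH2-:9])cc1` and `c1coc([C:8]#[CH:6])c1`. What sits on their reacting atoms? In `O=[N+]([O-])c1ccc([C:7]#[N+:2][CH2-:9])cc1` a benzene ring with a nitro group in the para position stands on C7. C7 is bonded to N2, and N2 is bonded to C9, a methylene end that carries a formal negative charge as drawn, while N2 carries a formal positive charge. In `c1coc([C:8]#[CH:6])c1` a furan ring stands on C8, and C8 is triple-bonded to C6, which bears a hydrogen. Each molecule brings two reacting carbons: C7 and C9 on one side, C8 and C6 on the other. C7 and C8 each bear a ring, and C9 and C6 bear hydrogens alone.

How can the two carbons of the triple bond be matched to the two ends of the chain through N2? There are two ways, and each product holds a new ring of five atoms. The substituted carbon at substituted carbon path is drawn as `O=[N+]([O-])c1ccc([C:7]#[N+:2][CH2-:9])cc1.c1coc([C:8]#[CH:6])c1>>O=[N+]([O-])c1ccc([C:7]2=[N:2][CH2:9][CH:6]=[C:8]2c2ccco2)cc1`. Here C7-C8 forms and C9-C6 forms, and the two ring-bearing carbons end up bonded to each other. The substituted carbon at unsubstituted carbon path is drawn as `O=[N+]([O-])c1ccc([C:7]#[N+:2][CH2-:9])cc1.c1coc([C:8]#[CH:6])c1>>O=[N+]([O-])c1ccc([C:7]2=[N:2][CH2:9][C:8](c3ccco3)=[CH:6]2)cc1`. Here C7-C6 forms and C9-C8 forms, and in the new ring C6 stands between C7 and C8. In both products C7 and N2 are joined by a double bond, and so are C6 and C8. The two differ in where the furan ring sits: on the ring carbon next to C7, or on the ring carbon next to C9.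

Which of the two should have the lower barrier? The forecaster reasoned that C9 would be the nucleophilic end of the chain and that C7 would be the electrophilic end, which is probably mistaken: in a nitrile ylide of this kind the nucleophilic end is usually the nitrile carbon, C7. The forecaster expected that conjugation with the furan ring would polarise the triple bond and give C6 the larger coefficient in the accepting orbital. The forecaster thought that C6 would also be the more exposed end. The forecaster reasoned that the large coefficient assumed on C9 should pair with the large one on C6. That pairing would belong to the substituted carbon at substituted carbon path. The rival path would force C9 onto C8, which the forecaster judged the less electrophilic carbon. The forecaster expected that the substituted carbon at substituted carbon path would have the lower barrier.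

What follows is electronic energy at ωB97M-V/def2-TZVP on geometries from B3LYP-D3(BJ)/def2-SVP in the gas phase wherever nothing else is named, with each barrier counted from the separated molecules. The blind forecast that the substituted carbon at substituted carbon path would have the lower barrier does not hold: the barrier in electronic energy above the separated molecules at ωB97M-V/def2-TZVP//B3LYP-D3(BJ)/def2-SVP in the gas phase on the substituted carbon at unsubstituted carbon path, 5.8 kcal/mol, and that on the substituted carbon at substituted carbon path, 6.2 kcal/mol, are about the same.

How far apart do the two barriers stand? The barrier in electronic energy above the separated molecules at ωB97M-V/def2-TZVP//B3LYP-D3(BJ)/def2-SVP in the gas phase of the substituted carbon at substituted carbon path and that of the substituted carbon at unsubstituted carbon path lie 0.4 kcal/mol apart, which counts as about the same. The substituted carbon at unsubstituted carbon path and the substituted carbon at substituted carbon path lie too close to name a winner.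

For the transition states, bond orders are Wiberg bond orders in the IAO basis and charges are IAO charges, at B3LYP-D3(BJ)/def2-SVP. How far have the new bonds come when each path reaches its saddle point? The transition state is early in both paths, and the mean share of their change in bond order that the two forming bonds have made at the transition state of the substituted carbon at unsubstituted carbon path, 17%, and that at the transition state of the substituted carbon at substituted carbon path, 19%, are about the same.

Do the two forming bonds of each path keep pace with one another? The synchronicity at the transition state of the substituted carbon at substituted carbon path, 0.73, is smaller than that at the transition state of the substituted carbon at unsubstituted carbon path, 0.91. Bond by bond, at the transition state of the substituted carbon at unsubstituted carbon path, C7-C6 and C9-C8 are about equally far along.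

Where does the charge stand at these saddle points? C7 bears the benzene ring on both paths. At this carbon, the charge on C7 at the transition state of the substituted carbon at unsubstituted carbon path, 0.06 e, is more negative than that at the transition state of the substituted carbon at substituted carbon path, 0.11 e. The other three reacting carbons hold a charge of -0.22 e on C9 at the transition state of the substituted carbon at unsubstituted carbon path, a charge of -0.22 e on C6 and a charge of -0.09 e on C8. The same three carbons carry a charge of -0.24 e on C9 at the transition state of the substituted carbon at substituted carbon path, a charge of -0.07 e on C8 and a charge of -0.22 e on C6.

What do the two products bring? They differ in where the furan ring stands, and the reaction energy in electronic energy between the separate, relaxed molecules of the two sides at ωB97M-V/def2-TZVP//B3LYP-D3(BJ)/def2-SVP in the gas phase on the substituted carbon at substituted carbon path, -97.9 kcal/mol, is higher than that on the substituted carbon at unsubstituted carbon path, -101.0 kcal/mol.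

One question remains: what do the barriers look like at the level of the geometries? The geometries carry barriers of their own, and the barrier in electronic energy above the separated molecules at B3LYP-D3(BJ)/def2-SVP in the gas phase on the substituted carbon at unsubstituted carbon path, 2.5 kcal/mol, and that on the substituted carbon at substituted carbon path, 2.1 kcal/mol, are about the same.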